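Which bonds have to be made and broken in `C[C@H:6]1C[O:1][CH2:8][O:2]1>>C[C@H:6]1C[O:1]1.[O:2]=[CH2:8]`, and what barrier comes with that step?

C6-O1 has to be made, C6-O2 and O1-C8 have to be broken, and C8-O2 rises to a double bond. The steps of its class are taken from two public data sets and computed anew: those in which the same pattern of bonds between the same elements forms, breaks and changes in order.

Take the reactant atom by atom. It is a dioxolane carrying a methyl group: a five-membered ring of C6, O2, C8, O1 and one unlabelled methylene carbon. C8 is a methylene carbon standing between the two ring oxygens, with two hydrogens and bonds to O1 and O2. C6 is a stereocentre and bears the methyl group, one hydrogen, O2 and the ring methylene carbon. O1 is bonded to C8 and to that ring methylene carbon. O2 is bonded to C8 and to C6. No atom carries a formal charge.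

C6 and O1 are not bonded in the reactant, but both are attached to the unlabelled methylene carbon. The new bond between them therefore closes a small ring on that carbon. The methyl group and the ring methylene carbon have no bond that forms or breaks.

One molecule gives two. One product is an epoxide, methyloxirane, with a new three-membered ring of C6, O1 and the methylene carbon; C6 now bears O1 where it bore O2. The other is formaldehyde, in which C8 bears its two hydrogens and a double bond to O2. At the saddle point, the reacting atoms C6, O1, C8 and O2 form a ring of four atoms.

The geometries come from B3LYP-D3(BJ)/def2-SVP; the barriers, electronic energies in the gas phase, count from the minimum at the reactant end of the path. Between B3LYP/def2-SVP and B3LYP-D3(BJ)/def2-SVP this step's barrier moves by -0.3 kcal/mol: from 80.1 kcal/mol to 79.8 kcal/mol. Of its class 112 steps are computed alike: for them that move has a median of -0.7 kcal/mol, and eight of ten lie between -1.5 kcal/mol and -0.1 kcal/mol: this step lies inside that span. Add the class's median to a barrier at B3LYP/def2-SVP: in eight of ten or more of these steps the sum lay within 0.8 kcal/mol of the barrier at B3LYP-D3(BJ)/def2-SVP; on a next step of the class allow for as much. On this step itself 80.1 kcal/mol with the median added gives 79.4 kcal/mol, 0.4 kcal/mol from the 79.8 kcal/mol at B3LYP-D3(BJ)/def2-SVP: within that allowance; without the median added the miss is 0.3 kcal/mol; this step is itself among the 112 steps counted.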